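`[F-:8].c1ccc([CH2:5][F:7])cc1`

Two bonds carry this reaction: F8-C5 forms and C5-F7 breaks, and both involve the same carbon atom. The whole labelled equation is `[F-:8].c1ccc([CH2:5][F:7])cc1>>c1ccc([CH2:5][F:8])cc1.[F-:7]`. The free anion `[F-:8]` meets the benzylic fluoride `c1ccc([CH2:5][F:7])cc1`, in which C5 is a methylene carbon joined to a phenyl ring and to F7. On the other side of the arrow stand `c1ccc([CH2:5][F:8])cc1` and `[F-:7]`. Stripped of its labels the organic product is the same molecule as the organic reactant, and the anion released is the same ion as the anion consumed. The exchange is thus an identity substitution as drawn, in which only the labels tell the two fluorine atoms apart.

Several things remain open once the structures have been read. Where along the path does the transition state lie? How do the two changing bonds stand to one another at that point? How high is the barrier, and what does a second level of theory make of it? Does the path pass through one stage or through several?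

Two conventions have to be fixed before the path is followed. For the energies, the level is B3LYP-D3(BJ)/ma-def2-SVP (with p functions on hydrogen) in a conductor-like polarizable continuum model of acetonitrile and the energies are given in electronic energy, unless something else is named; a barrier is counted from the complex of the two partners; the geometries were optimised in that medium too. For the description of the bonds, by bond order is meant the Wiberg bond order in the IAO basis, by charge the IAO charge.

The reactant end of the path is the place to look at the distance of the incoming F8 from C5, and at the state of the bond that C5 holds to F7. The calculation finds that at 3% of the stretch of the path in which the bonds change the electronic energy at B3LYP-D3(BJ)/ma-def2-SVP (with p functions on hydrogen) in a conductor-like polarizable continuum model of acetonitrile is 6.2 kcal/mol above the complex of the two partners, with F8-C5 at 2.43 Å (bond order 0.05), C5-F7 at 1.46 Å (0.77).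

What to look at next is the saddle point itself, beginning with its position. According to the computed path, the transition state lies at 50% of the stretch of the path in which the bonds change. In terms of the bonds, judged by how far the bond changes have come, the transition state is central. As to the relation of the two bonds there, at the transition state, C5-F7 is further along than F8-C5. The points of half change can be set beside this statement: C5-F7 reaches half of its change at 43% of the stretch of the path in which the bonds change, and F8-C5 reaches half of its change at 57% of that stretch. On the number of stages, the path has a single stage.

The height of the saddle point comes next. The path's own level yields a barrier of 19.7 kcal/mol in electronic energy above the complex of the two partners at B3LYP-D3(BJ)/ma-def2-SVP (with p functions on hydrogen) in a conductor-like polarizable continuum model of acetonitrile. A single-point evaluation on the same geometries returns a barrier of 19.8 kcal/mol in electronic energy above the complex of the two partners at ωB97M-V/def2-TZVP//B3LYP-D3(BJ)/ma-def2-SVP (with p functions on hydrogen) in a conductor-like polarizable continuum model of acetonitrile.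

There remains the product end of the path, where the same two distances and bond orders are inspected again, now with F8 as the atom held by C5 and F7 as the departing one. In the calculation, at 99% of the stretch of the path in which the bonds change the electronic energy at B3LYP-D3(BJ)/ma-def2-SVP (with p functions on hydrogen) in a conductor-like polarizable continuum model of acetonitrile is 5.9 kcal/mol above the complex of the two partners, with F8-C5 at 1.45 Å (bond order 0.78), C5-F7 at 2.44 Å (0.04).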